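Here is the problem as it is set. We are given the step `C=[CH:5][O:6][C:2](O)=[CH2:3]>>C=[CH:5][CH2:3][C:2](O)=[O:6]`, in which a single molecule rearranges to a single molecule. How high is the barrier, and which of the two bonds that form and break, C5-O6 or C3-C5, is further along at the transition state? For the convention of the answer, the level is B3LYP-D3/TZVP in the gas phase and the energies are given in electronic energy, unless something else is named; a barrier is counted from the reactant as the data set optimised it on its own. Bond orders and charges are ours, at B3LYP-D3(BJ)/def2-SVP on the geometries of the RGD1 data set; the energies are that set's own, at B3LYP-D3/TZVP; the set assigned the saddle point to this reaction with a trained classifier, and it reports no path followed from it at a DFT level. The data set lists this step in the opposite direction: the side told here as the reactant is the one that it lists as the product, and the barrier told here is counted from the data set's own energies of the saddle point and of that side.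

Let us read the structures. The reactant `C=[CH:5][O:6][C:2](O)=[CH2:3]` has the oxygen O6 between two carbons: the vinyl carbon C5 on one side and C2 on the other. C2 also bears a hydroxyl group and a double bond to the methylene carbon C3. In the product `C=[CH:5][CH2:3][C:2](O)=[O:6]` the vinyl group sits on C3, which is now a saturated methylene carbon, and O6 is the carbonyl oxygen of a carboxylic acid. We list the changes. C5-O6 breaks. C3-C5 forms. C3-C2 drops to a single bond. C2-O6 rises to a double bond. The atoms involved are C5, O6, C2 and C3, so the transition state is a ring of four atoms, with C5 handed from O6 to C3.

What would one say about the height from the structures alone? The forecaster reasoned that a four-membered shift of this kind is intrinsically unfavourable, and it reasoned that the barrier should therefore be high. The forecaster argued that several features should moderate this. It thought that charge could drift toward a carboxylate-like fragment as the carbon-oxygen bond lengthens. It reasoned, mistakenly, that cationic character at the migrating carbon would be spread into the neighbouring alkene; C5 is vinylic, not allylic, and the empty orbital of a vinyl cation lies at right angles to its π bond. The forecaster judged the product to be the more stable side, so it expected the barrier to be pulled down.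

We ask for the energies now. For the climb the calculation gives a 56.1 kcal/mol barrier in electronic energy at B3LYP-D3/TZVP in the gas phase (above the reactant as the data set optimised it on its own). On the barrier: the blind forecast of 42.0 kcal/mol for the barrier in electronic energy at B3LYP-D3/TZVP in the gas phase (above the reactant as the data set optimised it on its own) came out 14.1 kcal/mol too low. Between the two sides the calculation gives a reaction energy in electronic energy at B3LYP-D3/TZVP in the gas phase (between the molecules of the two sides, each as the data set optimised it on its own) that comes to -34.5 kcal/mol. For the way back that leaves a reverse barrier of 90.6 kcal/mol in electronic energy at B3LYP-D3/TZVP in the gas phase (above the product as the data set optimised it on its own).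

Next the geometry of the four-membered ring. The forecaster expected the forming carbon-carbon contact to be long. It expected the breaking carbon-oxygen bond to be substantially stretched, since it thought that oxygen would be released more readily than the new bond is built. The calculation shows C5-O6 at 1.76 Å and C3-C5 at 2.07 Å at the transition state. On the breaking bond: the forecast of 1.90 Å for C5-O6 came out 0.14 Å too long, which counts as a hit. On the forming bond: the forecast of 2.10 Å for C3-C5 came out 0.03 Å too long, which counts as a hit.

Distances of two different kinds of bond are awkward to set side by side, and we turn to bond orders. A word on terms: by bond order is meant the Wiberg bond order in the IAO basis, by charge the IAO charge, at B3LYP-D3(BJ)/def2-SVP on the data set's geometries. The calculation gives a bond order of 0.52 for C5-O6 at the transition state and a bond order of 0.47 for C3-C5. On how far each has come: C5-O6 stands at 49% of its change in bond order, and C3-C5 stands at 46% of its change in bond order. The two bonds that complete the ring show a bond order of 1.25 for C3-C2 and a bond order of 1.37 for C2-O6. How is the charge spread over the ring? The calculation puts a charge of 0.07 e on C5, a charge of -0.47 e on C3 and a charge of -0.39 e on O6. On the position of the transition state between the two sides: the saddle point is central.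

The answer: a barrier of 56.1 kcal/mol in electronic energy at B3LYP-D3/TZVP in the gas phase (above the reactant as the data set optimised it on its own); C5-O6 and C3-C5 equally far along at the transition state.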